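`C[Si-:8](C)[S@H+:7]CCc1ccc(F)cc1`

Si8-H7 has to form and S7-H7 has to break in `C[Si-:8](C)[S@H+:7]CCc1ccc(F)cc1>>C[SiH:8](C)[S:7]CCc1ccc(F)cc1`.

As drawn, from left to right, this step is a shift of a hydrogen from sulfur to silicon in the Lewis adduct of a silylene with a single thiol molecule, the second half of the insertion into the S-H bond, computed in the gas phase.

The molecule on the left carries a formal negative charge on Si8 and a formal positive charge on S7. Si8 has three substituents, two methyl groups and S7, and no hydrogen. S7 also has three partners: Si8, H7 and a two-carbon chain. That chain runs through two methylene groups to a benzene ring, with fluorine para to the point of attachment. H7 starts on S7, which is directly bonded to Si8, so its new partner is the neighbouring atom. In the product, Si8-H7 is the new bond and the S7-H7 bond is lost. Si8 now bears the former H7 as its fourth substituent and has no formal charge. S7 has two substituents, Si8 and the chain, and is neutral as well.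

Counted from the reactant at its lowest located minimum: electronic energies, gas phase, geometries from B3LYP-D3(BJ)/def2-SVP throughout. At B3LYP-D3(BJ)/def2-SVP this step's barrier is 9.2 kcal/mol, at ωB97M-V/def2-TZVP 13.5 kcal/mol: a move by +4.3 kcal/mol. The moves of 141 steps computed alike in its class have the median +3.7 kcal/mol; the middle eight tenths reach from +2.9 kcal/mol to +4.8 kcal/mol: this step lies inside that span. Take the barrier at B3LYP-D3(BJ)/def2-SVP of a next step computed alike and add the median of its class; the barrier at ωB97M-V/def2-TZVP should lie within 1.1 kcal/mol of that: of the steps counted, eight of ten or more bear that out. By themselves this step's two barriers differ by 4.3 kcal/mol; counting the median in, the sum is 12.9 kcal/mol, the distance 0.6 kcal/mol: within the allowance. The 141 steps counted include this step.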